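Four aldehydes meet one diene, and the only place where they differ lies one carbon away from the reacting carbonyl. The reaction of the isopropoxy member stands here as the model for all four: `C/[CH:8]=[CH:6]/[CH:7]=[CH2:9].CC(C)OC[CH:2]=[O:3]>>CC(C)OC[C@H:2]1[CH2:9][CH:7]=[CH:6][C@@H:8](C)[O:3]1`. The diene `[CH2:9]=[CH:7]/[CH:6]=[CH:8]/C` carries a methyl group on C8 and ends in an unsubstituted methylene carbon at C9. On the other partner, C2 is the aldehyde carbon and O3 its oxygen, and C2 bears a methylene carbon that holds the varied group.

In every member C9-C2 forms at the methylene end of the diene, and C8-O3 forms at the end that bears the methyl group. A six-membered ring closes. In the same step C7-C6 rises to a double bond, C9-C7 drops to a single bond, C6-C8 drops to a single bond and C2-O3 drops to a single bond. In each member the reacting atoms form a ring of six atoms at the transition state.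

The drawn structures sort the aldehydes by the atom attached to that methylene carbon. The fluoro member, `O=CCF`, has fluorine there. The other three have oxygen there. In the ethoxy member, `CCOCC=O`, and the isopropoxy member, `CC(C)OCC=O`, that oxygen carries a chain of carbon and hydrogen alone. In the methoxycarbonyloxy member, `COC(=O)OCC=O`, it is bonded to a carbonyl carbon that bears a methoxy oxygen in turn. The drawings fix this connectivity and leave the height of each barrier open.

From the structures one would expect the aldehyde alone to decide the ranking. The forecaster reasoned that an aldehyde should react the more readily the stronger the pull of its substituent through the methylene carbon attached to C2. Fluorine was expected to pull hardest, and the fluoro member should have the lowest barrier. The forecaster judged that the methoxycarbonyloxy group would come next, with its carbonyl draining the attached oxygen. The two simple ether groups were expected to be weaker acceptors. The forecaster argued that the methyl groups of the isopropoxy group would blunt its pull, and it expected that the ethoxy member would lie a little below the isopropoxy member.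

Unless the sentence names something else, read every energy as electronic energy at ωB97M-V/def2-TZVP on geometries from B3LYP-D3(BJ)/def2-SVP in the gas phase and every barrier as measured from the separated molecules.

Now the barriers. The blind forecast that the barriers would rise in the order the fluoro member, the methoxycarbonyloxy member, the ethoxy member and the isopropoxy member does not hold: in rising order of the barrier in electronic energy above the separated molecules at ωB97M-V/def2-TZVP//B3LYP-D3(BJ)/def2-SVP in the gas phase: the fluoro member, 19.0 kcal/mol, and the methoxycarbonyloxy member, 19.4 kcal/mol, and the isopropoxy member, 19.7 kcal/mol, about the same; the ethoxy member, 21.2 kcal/mol. Between them the members cover a range of 2.2 kcal/mol between the lowest and the highest value of the barrier in electronic energy above the separated molecules at ωB97M-V/def2-TZVP//B3LYP-D3(BJ)/def2-SVP in the gas phase in the series.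

What of the overall energy of the ring closure? The calculation arrives at a reaction energy of -31.1 kcal/mol in electronic energy between the separate, relaxed molecules of the two sides at ωB97M-V/def2-TZVP//B3LYP-D3(BJ)/def2-SVP in the gas phase for the fluoro member. Beside it stands a reaction energy of -30.4 kcal/mol in electronic energy between the separate, relaxed molecules of the two sides at ωB97M-V/def2-TZVP//B3LYP-D3(BJ)/def2-SVP in the gas phase for the methoxycarbonyloxy member. The same ring closure gives a reaction energy of -30.4 kcal/mol in electronic energy between the separate, relaxed molecules of the two sides at ωB97M-V/def2-TZVP//B3LYP-D3(BJ)/def2-SVP in the gas phase for the isopropoxy member. The remaining aldehyde comes with a reaction energy of -29.4 kcal/mol in electronic energy between the separate, relaxed molecules of the two sides at ωB97M-V/def2-TZVP//B3LYP-D3(BJ)/def2-SVP in the gas phase for the ethoxy member.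

The next question concerns the transition states themselves. Bond orders are Wiberg bond orders in the IAO basis, at B3LYP-D3(BJ)/def2-SVP. The optimised structures have C9-C2 at 2.00 Å at the transition state of the fluoro member and C9-C2 at 2.01 Å at the transition state of the methoxycarbonyloxy member. The two remaining members show C9-C2 at 2.00 Å at the transition state of the ethoxy member and C9-C2 at 2.00 Å at the transition state of the isopropoxy member.

How far have the bonds come at these points? The two forming bonds have made 40% of their change in bond order on average at the transition state of the fluoro member, and the two forming bonds have made 40% of their change in bond order on average at the transition state of the methoxycarbonyloxy member. The two forming bonds have made 41% of their change in bond order on average at the transition state of the ethoxy member, and the two forming bonds have made 41% of their change in bond order on average at the transition state of the isopropoxy member.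

How evenly do they change? The computed structures carry a synchronicity of 0.79 at the transition state of the fluoro member and a synchronicity of 0.79 at the transition state of the methoxycarbonyloxy member. The two remaining members reach a synchronicity of 0.80 at the transition state of the ethoxy member and a synchronicity of 0.80 at the transition state of the isopropoxy member.

One member can be stated bond by bond. Taken singly, C9-C2 has made 49% of its change in bond order at the transition state of the methoxycarbonyloxy member, and C8-O3 has made 32% of its change in bond order. At the transition state of the methoxycarbonyloxy member, C8-O3 is less advanced than C9-C2.

Where on the path does each transition state lie? The transition state of the fluoro member is early. The transition state of the methoxycarbonyloxy member is central, the transition state of the ethoxy member is central, and the transition state of the isopropoxy member is central.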